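`CO[c:1]1o[cH:8][cH:2][cH:6]1.CN(C)C(=O)C[CH:5]=[O:4]`

Notes for later, on what "the barrier" means for this step. On the ring molecule a methoxy group sits on C1, right next to the ring oxygen. C8 stands on the other side of that oxygen and carries only hydrogen, and C2 and C6 are the two ring carbons between C8 and C1. On the second molecule C5 is the aldehyde carbon and O4 its oxygen, and one methylene links C5 to the dimethylamide group.

The reaction as drawn: `CO[c:1]1o[cH:8][cH:2][cH:6]1.CN(C)C(=O)C[CH:5]=[O:4]>>CO[C@:1]12O[C@H:8]([CH:2]=[CH:6]1)[C@H:5](CC(=O)N(C)C)[O:4]2`.

The step drawn here, read from left to right, is a hetero-Diels-Alder reaction of a diene with a heterodienophile.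

Two bonds form, C8-C5 and C1-O4, and the reacting atoms make a ring of six atoms in an endo transition state. C5-O4 drops to a single bond, C2-C6 rises to a double bond, and C8-C2 and C6-C1 drop to single bonds. C1 ends up carrying three oxygens.

From the structures one would expect a slow step. The forecaster reasoned that an aliphatic aldehyde with nothing to activate it would be a poor dienophile. It expected furan to be a reluctant diene, and it expected the methoxy group to help without rescuing the step. The forecaster reasoned that two new sigma bonds would be paid for with a carbon-oxygen pi bond and the special stabilization of the furan ring. The forecaster expected the new orthoester centre and dispersion to tip the balance toward the product.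

So how high is the climb, and from where is it counted? Unless the sentence names something else, read every energy as electronic energy at ωB97M-V/def2-TZVP on geometries from B3LYP-D3(BJ)/def2-SVP in the gas phase and every barrier as measured from the separated molecules. The calculation puts the step at a 13.4 kcal/mol barrier at ωB97M-V/def2-TZVP//B3LYP-D3(BJ)/def2-SVP in the gas phase, in electronic energy, above the separated molecules. The blind forecast of 27.0 kcal/mol for the barrier in electronic energy above the separated molecules at ωB97M-V/def2-TZVP//B3LYP-D3(BJ)/def2-SVP in the gas phase turned out 13.6 kcal/mol too high.

A second zero is the complex of the two molecules, the minimum at the reactant end of the path. Counted from there, the climb comes to a 17.6 kcal/mol barrier at ωB97M-V/def2-TZVP//B3LYP-D3(BJ)/def2-SVP in the gas phase, in electronic energy, above the complex of the two partners. Counted from the complex of the two partners the barrier in electronic energy at B3LYP-D3(BJ)/def2-SVP in the gas phase is 6.8 kcal/mol higher than counted from the separated molecules. One caution: in a basis of this size each partner borrows the other's basis functions once the two are close, which lowers the complex and the transition state by a few kcal/mol against the separated molecules (basis-set superposition).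

Next question: how far does the level move the number? With the saddle point and the minima on both sides kept as optimised at B3LYP-D3(BJ)/def2-SVP, the barrier in electronic energy above the separated molecules in the gas phase comes to 10.7 kcal/mol at B3LYP-D3(BJ)/def2-SVP, 9.6 kcal/mol at B3LYP-D3(BJ)/6-31G(d), 15.2 kcal/mol at B3LYP-D3(BJ)/def2-TZVP, 12.1 kcal/mol at ωB97X-D/def2-SVP and 13.4 kcal/mol at ωB97M-V/def2-TZVP. Shift by shift, set against B3LYP-D3(BJ)/def2-SVP, B3LYP-D3(BJ)/6-31G(d)//B3LYP-D3(BJ)/def2-SVP lowers the barrier, counted from the separated molecules, by 1.1 kcal/mol; both barriers are in electronic energy in the gas phase. Then, set against B3LYP-D3(BJ)/def2-SVP, B3LYP-D3(BJ)/def2-TZVP//B3LYP-D3(BJ)/def2-SVP raises the barrier, counted from the separated molecules, by 4.5 kcal/mol; both barriers are in electronic energy in the gas phase. And for the remaining functional, set against B3LYP-D3(BJ)/def2-SVP, ωB97X-D/def2-SVP//B3LYP-D3(BJ)/def2-SVP raises the barrier, counted from the separated molecules, by 1.4 kcal/mol; both barriers are in electronic energy in the gas phase.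

Now where the step leads. The path ends with a -2.8 kcal/mol reaction energy at ωB97M-V/def2-TZVP//B3LYP-D3(BJ)/def2-SVP in the gas phase, in electronic energy, between the minima at the two ends of the path. The geometry's own level has a 4.4 kcal/mol reaction energy at B3LYP-D3(BJ)/def2-SVP in the gas phase, in electronic energy, between the minima at the two ends of the path. The two sides stand at a -7.2 kcal/mol reaction energy at ωB97M-V/def2-TZVP//B3LYP-D3(BJ)/def2-SVP in the gas phase, in electronic energy, between the separate, relaxed molecules of the two sides. The blind forecast of -7.0 kcal/mol for the reaction energy in electronic energy between the separate, relaxed molecules of the two sides at ωB97M-V/def2-TZVP//B3LYP-D3(BJ)/def2-SVP in the gas phase turned out 0.2 kcal/mol too high, which counts as a hit.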